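`CC(=O)[C:8]#[N+:5][S-:3].C1C[C:6](=[O:2])C1`

Start with what you can read off the drawing: an acetyl group sits on C8, and C6 carries two methylene groups of its ring, in `CC(=O)[C:8]#[N+:5][S-:3].C1C[C:6](=[O:2])C1>>CC(=O)[C:8]1=[N:5][S:3][C:6]2(CCC2)[O:2]1`. The step drawn here, read from left to right, is a 1,3-dipolar cycloaddition of a nitrile sulfide to a carbonyl group. What are the two molecules on the left? The first, `CC(=O)[C:8]#[N+:5][S-:3]`, is the nitrile sulfide, a chain of C8, N5 and S3 with a triple bond between C8 and N5, a formal positive charge on N5 and a formal negative charge on S3. The second, `[O:2]=[C:6]1CCC1`, is cyclobutanone, a ring of four carbons. Its carbonyl group joins C6 to O2 by a double bond. And on the right? The product, `CC(=O)[C:8]1=[N:5][S:3][C:6]2(CCC2)[O:2]1`, has a five-membered ring with one oxygen, one nitrogen, one sulfur and two carbons, plus a four-membered ring, and the two rings share one carbon. That shared carbon is C6, now bonded to O2 and S3. Which bonds are new? C8-O2 forms, and S3-C6 forms. Which are gone? No bond breaks outright. C8-N5 is drawn as a double bond on the right, and O2-C6 drops to a single bond. The formal charges on N5 and S3 are gone as well. Reaction energies are differences between the separate, relaxed molecules of the two sides; electronic energies in the gas phase are used throughout; the geometries come from B3LYP-D3(BJ)/def2-SVP and stay the same at both levels. For this step the calculation gives a reaction energy of -25.0 kcal/mol at B3LYP/def2-SVP and of -32.0 kcal/mol at B3LYP-D3(BJ)/def2-SVP; that is a shift of -7.0 kcal/mol. Among the 63 steps counted for this class, the shift has its median at -7.3 kcal/mol; -9.4 kcal/mol to -5.6 kcal/mol holds eight of ten; this step, one of those counted, lies inside that span. As to a further step of the class, the estimate of the reaction energy at B3LYP-D3(BJ)/def2-SVP is the value at B3LYP/def2-SVP less 7.3 kcal/mol, usually to within 2.1 kcal/mol, that span's farthest reach from its median; that margin is on the change of level alone. This step by the rule: -25.0 kcal/mol less 7.3 kcal/mol comes to -32.3 kcal/mol; the calculation at B3LYP-D3(BJ)/def2-SVP has -32.0 kcal/mol; the difference, 0.3 kcal/mol, is inside the margin.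

How often such an estimate holds was counted on some computed cases of the class; for further cases it may hold less often.

For steps of this kind the more reliable ωB97M-V/def2-TZVP puts the reaction energy about 10 kcal/mol lower than B3LYP-D3(BJ)/def2-SVP does, which would make it about -42 kcal/mol for this step.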